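The forecaster thought first of a hydrogen hopping between two neighbours in a five-membered ring. Let us put the structures up and follow along. We start from `C[n:3]1ccc(N)[cH:6]1`, a ring whose nitrogen N3 carries a methyl group and whose carbon C6 sits directly next to it and carries H6. An amino group stands on the ring carbon on the other side of C6. We end at `C[NH+:3]1[C-:6]=C(N)C=C1`, where N3 is drawn with a positive formal charge and C6 with a negative one. With the labels in place the whole step reads `C[n:3]1ccc(N)[cH:6]1>>C[NH+:3]1C=CC(N)=[C-:6]1`. Two bonds change. C6-H6 breaks. N3-H6 forms. N3 and C6 are themselves bonded, so the reacting atoms close a ring of three atoms at the transition state.

Now the reasoning from the structures alone. The forecaster reasoned that H6 would have to leave a strong bond to a ring carbon. It reasoned that the lone pair on the nitrogen would already be committed to the ring's pi system, so that the new bond to hydrogen could form only at a cost to that system. The forecaster held that the negative charge on the carbon would be poorly stabilized, and that the amino group nearby would if anything make it worse. The methyl group was expected to help the nitrogen a little, and the forecaster judged that this help could not make up for the cost. The bridged arrangement of the hydrogen over two bonded atoms was expected to add its own cost to the climb. From all this the forecaster expected the product to lie high above the reactant and the barrier to lie higher still. The forecaster concluded that the transition state should look like the product. The hydrogen would then lie closer to the nitrogen than to the carbon, with the old bond stretched beyond its normal length.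

So what does the calculation give us? We take the geometry before anything else. We begin with C6-H6 measuring 1.09 Å at the reactant end of the path, and the other end of the journey has N3-H6 measuring 1.03 Å at the product end of the path. Between them, the saddle point shows N3-H6 at 1.15 Å and C6-H6 at 1.45 Å at the transition state. It carries a single imaginary frequency of 1252i cm-1, and within that motion C6-H6 makes up 67% of the stretching of the two forming and breaking bonds in the imaginary mode.

Next we ask how far each bond has changed, and for that we need a convention: by bond order is meant the Wiberg bond order in the IAO basis, by charge the IAO charge, at B3LYP-D3(BJ)/def2-SVP. The calculation gives a bond order of 0.55 for N3-H6 at the transition state and a bond order of 0.31 for C6-H6. Counted as progress, N3-H6 has made 64% of its change in bond order, and C6-H6 has made 68% of its change in bond order. On the pair of them, at the transition state, C6-H6 and N3-H6 are about equally far along, and the calculation gives a synchronicity of 0.97 at the transition state. As for the course of the path, the path has a single stage.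

The charges tell us where the electrons sit. For the carbon the calculation gives a charge of -0.19 e on C6 at the reactant end of the path and then a charge of -0.41 e on C6 at the transition state. For the hydrogen it gives a charge of 0.13 e on H6 at the reactant end of the path and then a charge of 0.28 e on H6 at the transition state.

Now we reach the energies, and we fix our terms once: energies are given in electronic energy at M06-2X/def2-TZVP//B3LYP-D3(BJ)/def2-SVP in the gas phase, unless something else is named, and a barrier is counted from the minimum at the reactant end of the path. For the climb the calculation gives a barrier of 84.2 kcal/mol in electronic energy above the minimum at the reactant end of the path at M06-2X/def2-TZVP//B3LYP-D3(BJ)/def2-SVP in the gas phase. For the step as a whole it gives a reaction energy of 73.0 kcal/mol in electronic energy between the minima at the two ends of the path at M06-2X/def2-TZVP//B3LYP-D3(BJ)/def2-SVP in the gas phase.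

We can now go through the guesses one at a time. On the height of the climb, the blind forecast of 70.0 kcal/mol for the barrier in electronic energy above the minimum at the reactant end of the path at M06-2X/def2-TZVP//B3LYP-D3(BJ)/def2-SVP in the gas phase came out 14.2 kcal/mol too low. On the new bond to nitrogen, the blind forecast of 1.28 Å for N3-H6 at the transition state came out 0.13 Å too long, which counts as a hit. On the bond that is given up, the forecast of 1.40 Å for C6-H6 came out 0.05 Å too short, which counts as a hit. On the place of the saddle point along the path, the blind forecast that the transition state would be late holds: this is a late transition state.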